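Notes to self on the selenium step, to reread later. At the reactant end of the path the two partners are as drawn on the left of this reaction: `C[Se:4]c1cccc(Cl)c1.C[C:6](=[O:7])[O:2][OH:5]>>C[Se@@:4](c1cccc(Cl)c1)=[O:5].C[C:6]([OH:7])=[O:2]`. The selenide `C[Se:4]c1cccc(Cl)c1` has Se4 bonded to a methyl group and to a benzene ring, and the chlorine stands meta to selenium on that ring. In the peracid `C[C:6](=[O:7])[O:2][OH:5]`, C6 carries a methyl group, the carbonyl oxygen O7 and O2; O2 is joined to O5, and O5 to H5. As drawn, from left to right, this step is an oxidation of a selenide to the selenoxide by a peracid.

Now read across the arrow, atom by atom. Se4-O5 forms and H5-O7 forms; O5-H5 breaks and O5-O2 breaks. That makes two bonds that form and two that break. O5 ends doubly bonded to Se4 in `C[Se@:4](=[O:5])c1cccc(Cl)c1`, and H5 ends on O7 in `C[C:6](=[O:2])[OH:7]`. On the carbon side, O2-C6 gains double-bond character and C6-O7 drops to a single bond. The ring and the methyl group on Se4 stay as drawn. Two matters are open: where the transition state lies, and the order of the bond changes.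

Two conventions for these notes. Unless something else is named, an energy here is an electronic energy at B3LYP-D3(BJ)/def2-SVP in the gas phase and a barrier is counted from the complex of the two partners. The charges are IAO charges and the bond orders are of Wiberg's kind, in the IAO basis.

The bonds to watch are Se4-O5 and O5-O2, both at O5: at 24% of the stretch of the path in which the bonds change, the electronic energy at B3LYP-D3(BJ)/def2-SVP in the gas phase is 13.2 kcal/mol above the complex of the two partners, with Se4-O5 at 2.43 Å (bond order 0.25), H5-O7 at 1.73 Å (0.11), O5-H5 at 1.00 Å (0.74), O5-O2 at 1.64 Å (0.72). Where does the transition state lie? The transition state is reached at 39% of the stretch of the path in which the bonds change. For the height of that saddle point, the calculation gives a barrier of 14.3 kcal/mol above the complex of the two partners, in electronic energy at B3LYP-D3(BJ)/def2-SVP in the gas phase. Right beside it belongs a barrier of 22.1 kcal/mol above the complex of the two partners, in electronic energy at ωB97M-V/def2-TZVP//B3LYP-D3(BJ)/def2-SVP in the gas phase. How far have the bond changes come at that point? Judged by how far the bond changes have come at the transition state, 24% on average (under 40% early, over 60% late), the transition state is early; the per cent of the stretch says where it lies on the way, which is another measure. And how do H5-O7 and Se4-O5 compare there? At the transition state, H5-O7 is less advanced than Se4-O5.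

The hydrogen comes next, and the bonds to read are H5-O7 and O5-H5, with Se4-O5 and O5-O2 beside them: at 51% of the stretch of the path in which the bonds change, the electronic energy at B3LYP-D3(BJ)/def2-SVP in the gas phase is 13.6 kcal/mol above the complex of the two partners, with Se4-O5 at 2.17 Å (bond order 0.54), H5-O7 at 1.67 Å (0.15), O5-H5 at 1.01 Å (0.72), O5-O2 at 1.91 Å (0.42). From the point at 51% of that stretch the energy has 46.9 kcal/mol yet to fall to the minimum at the product end of the path. The calculation gives a reaction energy of -33.3 kcal/mol between the minima at the two ends of the path, in electronic energy at B3LYP-D3(BJ)/def2-SVP in the gas phase.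

Do the bonds change together or one after the other? Along the path O5-O2 changes before H5-O7, and along the path H5-O7 lags behind Se4-O5. What about O5-H5? Along the path O5-O2 changes before O5-H5, and along the path O5-H5 lags behind Se4-O5. And how do the two bonds at H5 relate? Along the path H5-O7 and O5-H5 change together. Along the path the bonds change in one stage.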